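`C1CC1[C@H:2]1[CH:1]=[CH:6][CH2:4][N:9]=[N:7]1>>C1CC1/[CH:2]=[CH:1]\[CH:6]=[CH2:4].[N:7]#[N:9]`

`c1cc([C@@H:2]2[CH:1]=[CH:6][CH2:4][N:9]=[N:7]2)co1>>c1cc(/[CH:2]=[CH:1]\[CH:6]=[CH2:4])co1.[N:7]#[N:9]`

As drawn, from left to right, either reaction is a retro-Diels-Alder loss of dinitrogen from a 3,6-dihydropyridazine to a diene.

One group is all that separates the two structures: the cyclopropyl member has a three-membered carbon ring on C2, and the 3-furyl member has a furan ring there, joined through a ring carbon one atom removed from the oxygen. The rest of the two drawings is the same. Each starting molecule is a six-membered ring holding two neighbouring nitrogens joined by a double bond, one carbon-carbon double bond and two saturated carbons. Going round the ring, C2 is bonded to N7, N7 to N9, N9 to C4, C4 to C6, C6 to C1, and C1 back to C2. C4 is a methylene carbon, and C2 carries one hydrogen beside its group. Two ring bonds break, C2-N7 and C4-N9, and no new bond joins atoms that were apart. C2-C1 rises to a double bond, C6-C4 rises to a double bond, and C1-C6 drops to a single bond. N9-N7 rises to a triple bond. The changed group sits directly on C2, an atom that loses its bond to nitrogen. The products are dinitrogen and an open-chain diene whose one end, C2, keeps the group and whose other end, C4, is a methylene.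

The barriers are given in electronic energy, all of them at B3LYP-D3(BJ)/def2-SVP; the energies in both media rest on the geometries optimised in the gas phase; which barrier is the lower is said only for gaps over 1.0 kcal/mol; the zero of both barriers is the reactant at its lowest located minimum. The cyclopropyl member's barrier stands at 11.4 kcal/mol and the 3-furyl member's at 8.5 kcal/mol in the gas phase; the gap is 2.9 kcal/mol, and the lower barrier is the 3-furyl member's. The cyclopropyl member comes to a barrier of 12.3 kcal/mol in a conductor-like polarizable continuum model of toluene, the 3-furyl member to one of 9.8 kcal/mol: the 3-furyl member has the lower barrier, by 2.5 kcal/mol. The cyclopropyl member's barrier moves by +0.9 kcal/mol from the gas phase to the conductor-like model of toluene, the 3-furyl member's by +1.3 kcal/mol: the gap (the 3-furyl member's barrier less the cyclopropyl member's) goes from -2.9 kcal/mol to -2.5 kcal/mol and so moves by 0.4 kcal/mol. Taking the counted pairs of the class together, 315 pairs of 253 reactions, the median size of a barrier's move is 1.1 kcal/mol, that of a gap's move 0.2 kcal/mol; 0.4 kcal/mol or less is the move of eight gaps in ten; of the 144 pairs whose gap is called in the gas phase, the order in the conductor-like model of toluene is the same in 127, the reverse in none and too close to call in 17; this pair is one of those counted. Should a further pair of this class come up, the gap in the conductor-like model of toluene is estimated as the gap in the gas phase, plus or minus 0.4 kcal/mol in eight cases of ten; the barriers themselves move at least twice as far: 1.1 kcal/mol in the median against 0.2 kcal/mol; the 0.4 kcal/mol comes from the spread of the gaps' moves and says nothing of the error of the continuum model. This pair's gap moves by 0.4 kcal/mol, within the allowance of 0.4 kcal/mol; the 3-furyl member has the lower barrier in the gas phase and in the conductor-like model of toluene alike: the order holds.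

How often such an estimate holds was counted on some computed cases of the class; for further cases it may hold less often.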